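Student: In `[H]/N=[CH:3]\[N:8](C)/[C:9](=N/[H])[C:2](=O)O>>C[N:8]=[C:9]=N.[H]/N=[CH:3]\[C:2](=O)O`, which bonds between the labelled atoms have to be made and broken, and what does the barrier of this step come to in two kinds of calculation?

Tutor: The steps classed with this one are steps that start from one molecule, taken from two public data sets and computed anew; they share one pattern of bonds with it: a carbon-carbon bond forms, a carbon-carbon bond breaks, a carbon-nitrogen bond breaks and a carbon-nitrogen single bond becomes a double bond. The sorting looks at the changing bonds and at which of them share an atom, at nothing beyond in the molecule; the members hold up to 10 non-hydrogen atoms. Now your molecule. C2-C3 forms, while C2-C9 and N8-C3 break. The reactant `[H]/N=[CH:3]\[N:8](C)/[C:9](=N/[H])[C:2](=O)O` is one open chain built around N8, a nitrogen bearing a methyl group, C3 and C9. C3 bears one hydrogen and a double bond to an imine nitrogen with its own hydrogen. C9 bears a double bond to a further imine nitrogen, also with a hydrogen, and its third neighbour besides N8 is C2. C2 is the carbon of a carboxylic acid group. At the saddle point the reacting atoms C2, C3, N8 and C9 form a ring of four atoms. The products are two molecules: `C[N:8]=[C:9]=N`, where N8-C9 rises to a double bond and C9 now stands between two double bonds to nitrogen, a carbodiimide; and `[H]/N=[CH:3]\[C:2](=O)O`, where the new C2-C3 bond places the carboxylic acid group on the imine carbon C3.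

On geometries from B3LYP-D3(BJ)/def2-SVP throughout: electronic energies in the gas phase, with barriers from the minimum at the reactant end of the path. 85.6 kcal/mol at B3LYP/def2-SVP, 86.1 kcal/mol at B3LYP-D3(BJ)/def2-SVP: this step's barrier moves by +0.5 kcal/mol between the two. Of its class 162 steps are computed alike: for them that move has a median of -0.6 kcal/mol, and eight of ten lie between -1.7 kcal/mol and +0.2 kcal/mol: this step lies over the upper end of that span. The class's median move, -0.6 kcal/mol, is smaller than the allowance, so it is the allowance that counts; the barrier at B3LYP-D3(BJ)/def2-SVP of a next step computed alike is estimated by its barrier at B3LYP/def2-SVP with the class's median added, give or take 1.1 kcal/mol: it held in eight of ten or more of these steps. Taken as it is, this step's barrier at B3LYP/def2-SVP misses the one at B3LYP-D3(BJ)/def2-SVP by 0.5 kcal/mol; with the median added the sum reads 85.0 kcal/mol and misses by 1.1 kcal/mol: within the allowance; on this step the median added makes the miss larger, not smaller; the allowance is the longer of the span's two sides from the median, so a step beyond the end nearer the median can still lie within the allowance. This step belongs to the 162 steps counted.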